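On seeing `C[C:7](/[N:4]=[C:2](/N)[CH:5](C)C)=[CH2:3]` beside `C/[C:7](=[N:4]/[C-:2]=[NH2+])[CH2:3][CH:5](C)C`, the forecaster thought of a migration: the isopropyl carbon C5 leaves C2 and ends up on C3, at the other end of the chain that runs through C7 and N4. The forecaster pictured a bridged arrangement in which the migrating carbon would be partly bonded to both ends at once. It reasoned that a shift of this kind lacks an easy orbital pathway and should proceed through stretched contacts on both sides. The forecaster argued that a secondary carbon would make a tolerable wandering fragment, and that the amino group on C2 could help the end that is left. The forecaster judged the product, with its formal negative charge on a C2 that keeps only two neighbours, to be costly to reach. From that cost it expected a late transition state. It also expected the new contact to be the shorter of the two stretched ones. From the missing pathway and the costly product the forecaster concluded that the barrier should be large.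

What has to be known before any of this can be weighed? To begin with, the drawn structures settle the bookkeeping. C5-C3 forms, C5-C2 breaks. C7-C3 and N4-C2 drop to single bonds, and C7-N4 and the bond from C2 to the amino nitrogen rise to double bonds.

Next, how many acts does the path have? In the calculation, along the path the bonds change in one stage.

Then, where does the migrating carbon stand at the saddle point? The breaking bond starts with C5-C2 measuring 1.53 Å at the reactant end of the path. The optimised saddle point has C5-C2 measuring 2.33 Å at the transition state. On this distance, the forecast of 2.25 Å for C5-C2 came out 0.08 Å too short, which counts as a hit. What of the other contact? The same structure shows C5-C3 measuring 2.21 Å, and the bond ends with C5-C3 measuring 1.54 Å at the product end of the path. The blind forecast of 2.10 Å for C5-C3 at the transition state came out 0.11 Å too short, which counts as a hit. Set side by side, C5-C2 at the transition state, 2.33 Å, is longer than C5-C3, 2.21 Å.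

Distances alone do not say how much bonding remains, and a convention is needed for that: charges are IAO charges and bond orders are Wiberg bond orders in the IAO basis, at B3LYP-D3(BJ)/def2-SVP. The migrating carbon keeps a C5-C2 bond order of 0.35 at the transition state and has a C5-C3 bond order of 0.45. Along the chain the computed values are a C7-C3 bond order of 1.39 and a C7-N4 bond order of 1.38. Does charge pile up on the atoms involved? The analysis has C2 with a charge of 0.27 e at the reactant end of the path and C2 with a charge of 0.08 e at the transition state. For the migrating carbon it is C5 with a charge of -0.12 e at the reactant end of the path and C5 with a charge of -0.09 e at the transition state.

How far along is the saddle point as a whole? Counted in bond order, the two forming and breaking bonds have made 54% of their change in bond order on average, with a synchronicity of 0.83 at the transition state. Regarding its place on the path, the blind forecast that the transition state would be late does not hold: the saddle point is central.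

Only the energies remain, and they need their convention stated too: what follows is electronic energy at ωB97M-V/def2-TZVP on geometries from B3LYP-D3(BJ)/def2-SVP in the gas phase wherever nothing else is named, with each barrier counted from the minimum at the reactant end of the path. What does the product cost? The two minima are separated by a 29.0 kcal/mol reaction energy in electronic energy between the minima at the two ends of the path at ωB97M-V/def2-TZVP//B3LYP-D3(BJ)/def2-SVP in the gas phase. And how high is the climb? The saddle point stands at an 84.7 kcal/mol barrier in electronic energy above the minimum at the reactant end of the path at ωB97M-V/def2-TZVP//B3LYP-D3(BJ)/def2-SVP in the gas phase. As to that height, the blind forecast of 50.0 kcal/mol for the barrier in electronic energy above the minimum at the reactant end of the path at ωB97M-V/def2-TZVP//B3LYP-D3(BJ)/def2-SVP in the gas phase came out 34.7 kcal/mol too low.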